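`CC[N:6]([SiH3:1])[C:4](C)=[O:2]>>CC/[N:6]=[C:4](\C)[O:2][SiH3:1]`

`C[C:4](=[O:2])[N:6](c1ccc(Br)cc1)[SiH3:1]>>C/[C:4]([O:2][SiH3:1])=[N:6]\c1ccc(Br)cc1`

The two reactions drawn here belong to one class: read from left to right, each is a 1,3-shift of a silyl group from nitrogen to oxygen.

The single change between the two structures is the group on N6: an ethyl group in the ethyl member, a 4-bromophenyl group in the 4-bromophenyl member, whose bromine stands on the ring carbon opposite the one bonded to N6. Each reactant is an acetamide with a silyl group on nitrogen: C4 carries a methyl group, a double bond to O2 and a single bond to N6, and N6 carries Si1 as its third substituent. In both members the Si1-O2 bond forms and the Si1-N6 bond breaks, in the same step. C4-O2 drops to a single bond and N6-C4 rises to a double bond. The varied group is attached directly to a reacting atom: N6 is the atom that gives up silicon, and the bond from N6 to that group is drawn alike on both sides of each reaction. The products are silyl imidates: C4 holds the methyl group, a single bond to O2, which now bears Si1, and a double bond to N6, which bears the ethyl group in one product and the 4-bromophenyl group in the other.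

Both media use one set of geometries, optimised in the gas phase; a barrier means, for both members, the height above the reactant at its lowest located minimum; all barriers here are electronic energies from one level, B3LYP-D3(BJ)/def2-SVP; a gap is called only where it is larger than 1.0 kcal/mol.

The ethyl member's barrier stands at 13.6 kcal/mol and the 4-bromophenyl member's at 12.2 kcal/mol in the gas phase; the gap is 1.4 kcal/mol, and the lower barrier is the 4-bromophenyl member's.

In a conductor-like polarizable continuum model of acetonitrile the barrier is 13.8 kcal/mol for the ethyl member and 12.4 kcal/mol for the 4-bromophenyl member; between the two lies a gap of 1.4 kcal/mol, the 4-bromophenyl member being the lower.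

From the gas phase to the conductor-like model of acetonitrile the ethyl member's barrier moves by +0.2 kcal/mol and the 4-bromophenyl member's by +0.2 kcal/mol; the gap, the 4-bromophenyl member's barrier less the ethyl member's, stays at -1.4 kcal/mol: unchanged to the tenth.

Taking the counted pairs of the class together, 244 pairs of 171 reactions, the median size of a barrier's move is 0.8 kcal/mol, that of a gap's move 0.2 kcal/mol; 0.5 kcal/mol or less is the move of eight gaps in ten; counted over the 162 pairs whose gap is called in the gas phase: the same order in the conductor-like model of acetonitrile in 152, the other order in none, too close to call in 10; the count takes in this pair too.

As for a further pair of this class, the gap in the conductor-like model of acetonitrile is estimated as the gap in the gas phase, plus or minus 0.5 kcal/mol in eight cases of ten; against a gap's 0.2 kcal/mol, a barrier's own median move is 0.8 kcal/mol: twice as much or more; these numbers are on the change of medium alone, not on how true the continuum model is.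

This pair's own move of the gap, 0.0 kcal/mol, lies within the 0.5 kcal/mol that covers eight cases of ten; the pair's order holds: the 4-bromophenyl member has the lower barrier in the gas phase and in the conductor-like model of acetonitrile.

How often such an estimate holds was counted on some computed cases of the class; for further cases it may hold less often.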